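`C[C:3]1=[CH:7][CH:8]=[CH:2]C1.N#C[C:9]#[CH:5]>>C[C@:3]12C[C@H:2]([CH:8]=[CH:7]1)[C:9](C#N)=[CH:5]2`

`CO[C:3]1=[CH:7][CH:8]=[CH:2]C1.N#C[C:9]#[CH:5]>>CO[C@@:3]12C[C@@H:2]([CH:8]=[CH:7]1)[C:9](C#N)=[CH:5]2`

One class holds both reactions shown: taken from left to right as drawn, either one is a Diels-Alder reaction with an alkyne as the dienophile.

The two reactions differ at a single position: C3 of the five-membered ring carries a methyl group in the methyl member and a methoxy group, bound through its oxygen, in the methoxy member. On the left-hand side of each reaction stand two molecules. One is a cyclopentadiene whose ring runs through C3, C7, C8, C2 and an unlabelled methylene carbon, with double bonds C3-C7 and C8-C2. The other is an alkyne with the triple bond C5-C9 and a cyano group on C9. On the right-hand side stands one bicyclic molecule: its ring of six atoms runs through C3, C5, C9, C2, C8 and C7, and the methylene carbon bridges C3 and C2. In both members two bonds form, C3-C5 and C2-C9. Every pair of atoms bonded on the left-hand side remains bonded on the right-hand side. C3-C7 and C8-C2 each drop to a single bond, C5-C9 drops to a double bond, and C7-C8 rises to a double bond. The changed group sits on C3 on each side, on an atom whose bonds change: on the left-hand side C3 is an end of a ring double bond, and on the right-hand side it carries the new bond C3-C5.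

Lower means further towards the negative; at 1.0 kcal/mol or less apart, two reaction energies are too close to call; the four numbers rest on the structures optimised in the gas phase; either member's reaction energy is a difference between the separate, relaxed molecules of the two sides: right-hand side less left-hand side; the level B3LYP-D3(BJ)/def2-SVP and electronic energy are common to the four reaction energies.

For the reaction energy in the gas phase the calculation returns -37.5 kcal/mol for the methyl member and -33.7 kcal/mol for the methoxy member: a difference of 3.8 kcal/mol, and the methyl member lies lower.

In a conductor-like polarizable continuum model of acetonitrile the reaction energy of the methyl member is -37.2 kcal/mol and that of the methoxy member -33.2 kcal/mol: the methyl member is lower in reaction energy by 4.0 kcal/mol.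

The methoxy member's reaction energy less the methyl member's equals the energy of an exchange on paper, in which the methoxy member's reaction runs forwards and the methyl member's backwards.

As the medium changes, the methyl member's reaction energy shifts by +0.3 kcal/mol, the methoxy member's by +0.5 kcal/mol; that takes the difference from +3.8 kcal/mol to +4.0 kcal/mol: a change of 0.2 kcal/mol.

The count for this class covers 67 pairs built from 89 reactions: by size, reaction energies shift by 1.1 kcal/mol in the median and differences change by 0.4 kcal/mol; eight in ten differences change by no more than 0.9 kcal/mol; a lower member is named in the gas phase in 53 pairs; in the conductor-like model of acetonitrile that member stays lower in 46, gives way in none, and the call is too close in 7; that count includes this pair.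

If the pair is a new one of this class, carry the difference in the gas phase over unchanged; eight times out of ten the difference in the conductor-like model of acetonitrile lies within 0.9 kcal/mol of that; of the 53 ranked pairs the ranking survives in 46; for a single reaction energy the median shift is 1.1 kcal/mol, two times the difference's 0.4 kcal/mol or more; what is measured is the change of medium, not the error of the continuum model.

Held against that rule, this pair's difference changes by 0.2 kcal/mol, within the rule's 0.9 kcal/mol; in the gas phase as in the conductor-like model of acetonitrile, the lower reaction energy belongs to the methyl member.

How often such an estimate holds was counted on some computed cases of the class; for further cases it may hold less often.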